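Every bond survives the step, and start and end share a single drawing, both in `c1cc(C(/C=C/c2c([cH:11][c:2]([c:1](c2)[O:7]C)-[c:6]2[cH:4]ccc[c:8]2[NH:5][S:10](=O)(C)=O)OC)=O)ccc1F` (case A) and in `n1c(O)[c:16]([c:18](-[c:19]2[c:21](ccc([cH:13]2)OC)[O:20]C)[cH:14]c1-c1ccccc1O)[C:15]#N` (case B). The step, each time, is the passage of two linked aromatic rings through one plane. In each drawing the moving bond leaves a benzene ring that carries methoxy groups and enters a second aromatic ring. Geometries and energies come from OrbMol v2, a neural network potential. Around C6-C2 of case A, C8 bears a nitrogen substituent, C4 bears a hydrogen, C1 bears a methoxy group and C11 bears a hydrogen. Around C19-C18 of case B, C16 bears a cyano group, C14 bears a hydrogen, C21 bears a methoxy group and C13 bears a hydrogen. Read side by side, the methoxy ring presents the same pair of neighbours at the moving bond in both drawings, and the difference lies on the partner ring, a benzene ring in case A and a pyridine ring in case B. These molecules differ in more than the groups next to the axis. Case A also holds an unsaturated ketone chain ending in a fluorophenyl ring on its methoxy ring, while the pyridine ring of case B holds a hydroxy group and a hydroxyphenyl ring.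

Which atoms meet at the top of the turn in case A? Going through the plane brings C8 of case A past C11 and C4 past C1. The labels to follow are H11 on C11, H4 on C4, O7 in the methoxy group on C1, and N5 on C8. At the start the twist about C6-C2 of case A is about 60°, at the transition state 4°, at the end about 60°. At the transition state the torsion angle C8-C6-C2-C1 of case A comes to -175°. The angle C8-C6-C2 of case A is 121° at the start, 126° in the transition state and 122° at the end. Where C8 of case A passes C11, N5···H11 closes to 2.01 Å at the saddle, and where C4 of case A passes C1, the nearest approach is H4···O7 at 1.93 Å. The group joined through C8-N5 of case A turns as well. That group is a sulfonamide, with N5 bonded to a hydrogen and to the methylsulfonyl sulfur through N5-S10. The energies of this turn follow. The scale is gas-phase electronic energy, from the starting minimum. The turn passes over a barrier of 12.8 kcal/mol for case A. A single starting conformer stands behind each barrier. The same saddle point gives a barrier of 11.8 kcal/mol for the way back of case A. The second minimum of case A sits 1.0 kcal/mol above the first. The potential stands in for ωB97M-V/def2-TZVPD.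

Case B takes the same kind of turn with its own labels, H14 on C14, H13 on C13, O20 in the methoxy group on C21, and C15 as the carbon of the cyano group on C16. At the saddle point C21 of case B faces C14 and C13 faces C16. The twist of one ring against the other of case B goes from about 50° at the start to 0° at the saddle point and to about 50° at the end. The dihedral angle C21-C19-C18-C16 of case B measures 180° in the transition state. At the start the angle C21-C19-C18 of case B is 121°, at the transition state 124°, at the end 121°. C19-C18 of case B is 1.48 Å at the start, 1.50 Å in the transition structure and 1.48 Å at the end. Where C21 of case B passes C14, the nearest approach is O20···H14 at 1.93 Å, and where C13 of case B passes C16, the nearest approach is H13···C15 at 2.04 Å. The turn meets a 7.6 kcal/mol barrier for case B. The end minus the start of case B comes to 0.0 kcal/mol, and the two count as level. Each molecule has one computed transition state here, and others may exist. Both computed passages set each substituted neighbour against a ring hydrogen. Case B passes over a barrier 5.2 kcal/mol lower than that of case A.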